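`C[N+:3](=[CH2:8])[CH2-:9].C[C:4]#[C:7]C1OCCO1`

I start with the ring in which the bonds change: N3, C8, C4, C7 and C9, all labelled in `C[N+:3](=[CH2:8])[CH2-:9].C[C:4]#[C:7]C1OCCO1>>C[N:3]1[CH2:8][C:4](C)=[C:7](C2OCCO2)[CH2:9]1`. At the saddle point these reacting atoms form a ring of five atoms. I read the left side next. N3 carries a methyl group and is bonded to both C8 and C9. C4 and C7 are the two carbons of the triple bond. C4 bears a methyl group. C7 bears a ring with two oxygens. On the right, C8-C4 is a new bond and C9-C7 is a new bond, so two bonds form and the ring closes. C8-N3 drops to a single bond. C4-C7 is drawn triple on the left and double on the right. The step drawn here, read from left to right, is a 1,3-dipolar cycloaddition of an azomethine ylide to an alkyne.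

The saddle point and the minima on both sides were optimised at B3LYP-D3(BJ)/def2-SVP. Every other level here is a single point on those geometries. Two questions are open. What does each single point do to the barrier? And how high is the barrier at each level? I fix the terms now. Energies are given in electronic energy at B3LYP-D3(BJ)/def2-SVP in the gas phase and a barrier is counted from the complex of the two partners, unless something else is named.

I take the shifts one level at a time, and I begin with B3LYP/6-31G(d). In electronic energy in the gas phase, the change from B3LYP-D3(BJ)/def2-SVP to B3LYP/6-31G(d)//B3LYP-D3(BJ)/def2-SVP raises the barrier, counted from the complex of the two partners, by 1.7 kcal/mol. Next I take M06-2X/6-311+G(d,p). In electronic energy in the gas phase, the change from B3LYP-D3(BJ)/def2-SVP to M06-2X/6-311+G(d,p)//B3LYP-D3(BJ)/def2-SVP moves the barrier, counted from the complex of the two partners, by 0.1 kcal/mol: the two values count as about the same. The third level on my way is PBE0-D3(BJ)/def2-TZVP. In electronic energy in the gas phase, the change from B3LYP-D3(BJ)/def2-SVP to PBE0-D3(BJ)/def2-TZVP//B3LYP-D3(BJ)/def2-SVP lowers the barrier, counted from the complex of the two partners, by 1.1 kcal/mol.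

Now I turn to the barriers themselves, in that same order. The calculation gives a 4.5 kcal/mol barrier above the complex of the two partners, in electronic energy at B3LYP-D3(BJ)/def2-SVP in the gas phase. The first single point comes out with a 6.2 kcal/mol barrier above the complex of the two partners, in electronic energy at B3LYP/6-31G(d)//B3LYP-D3(BJ)/def2-SVP in the gas phase. The second single point has a 4.6 kcal/mol barrier above the complex of the two partners, in electronic energy at M06-2X/6-311+G(d,p)//B3LYP-D3(BJ)/def2-SVP in the gas phase. The third stands at a 3.4 kcal/mol barrier above the complex of the two partners, in electronic energy at PBE0-D3(BJ)/def2-TZVP//B3LYP-D3(BJ)/def2-SVP in the gas phase.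

That leaves the two ends of the path. What energy separates the complex from the closed ring at each level? For the optimised minima, I note a reaction energy of -78.8 kcal/mol between the minima at the two ends of the path, in electronic energy at B3LYP-D3(BJ)/def2-SVP in the gas phase. The first single point yields a reaction energy of -78.8 kcal/mol between the minima at the two ends of the path, in electronic energy at B3LYP/6-31G(d)//B3LYP-D3(BJ)/def2-SVP in the gas phase. The second comes to a reaction energy of -79.1 kcal/mol between the minima at the two ends of the path, in electronic energy at M06-2X/6-311+G(d,p)//B3LYP-D3(BJ)/def2-SVP in the gas phase. I finish with the third, which has a reaction energy of -84.4 kcal/mol between the minima at the two ends of the path, in electronic energy at PBE0-D3(BJ)/def2-TZVP//B3LYP-D3(BJ)/def2-SVP in the gas phase.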